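`COC(OC)[N+:3](=[CH2:7])[B-:4](F)(F)[CH2:2]/[CH:8]=[CH:9]/C`

N3 carries a dimethoxymethyl group, the methylene carbon C7 through a double bond, and B4, and it bears the formal positive charge. B4 carries two fluorines and the methylene carbon C2, and it bears the formal negative charge. C2 is joined to C8, and a trans double bond links C8 to C9, which carries a methyl group.

What does the drawing ask of these atoms? The step reads `COC(OC)[N+:3](=[CH2:7])[B-:4](F)(F)[CH2:2]/[CH:8]=[CH:9]/C>>COC(OC)[N:3]([CH2:7][C@@H:9](C)[CH:8]=[CH2:2])[B:4](F)F`

The step drawn here, read from left to right, is a transfer of the allyl group from boron to the imine carbon within the adduct of an allylborane with an imine, over a ring of six, giving an aminoborane.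

Which bonds change? C9-C7 forms and C2-B4 breaks. C8-C2 rises to a double bond, while C9-C8 and N3-C7 each drop to a single bond.

What is new in the product? C9 now bears C7, its methyl group, a hydrogen and a terminal vinyl group made up of C8 and C2, and it is a stereocentre. N3 and B4 carry no formal charge, and B4 now bears N3 and the two fluorines alone.

What shape do the reacting atoms take at the saddle point? Their ring of six atoms is a chair.

Geometries from B3LYP-D3(BJ)/def2-SVP; on them electronic energies in the gas phase, barriers from the reactant at its lowest located minimum. At M06-2X/def2-TZVP this step's barrier is 4.8 kcal/mol, at ωB97M-V/def2-TZVP 5.0 kcal/mol: a move by +0.2 kcal/mol. The moves of 192 steps computed alike in its class have the median +0.9 kcal/mol; eight of ten moves range from +0.5 kcal/mol to +1.2 kcal/mol: this step lies under the lower end of that span. For a next step computed alike expect the barrier at ωB97M-V/def2-TZVP within 0.4 kcal/mol of its barrier at M06-2X/def2-TZVP plus the class's median: of the steps counted, eight of ten or more bear that out. If nothing is added, this step's barrier at M06-2X/def2-TZVP is 0.2 kcal/mol off the one at ωB97M-V/def2-TZVP; the sum with the median is 5.7 kcal/mol, 0.7 kcal/mol the distance left: outside the allowance; for this one step adding the median widens the miss. The 192 steps counted include this step.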